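`COC(=O)[C:1]1=[C:6](C(=O)OC)[CH2:8][S:2](=O)(=O)[CH2:9]1`

Five bonds are in play here, C8-S2, C9-S2, C8-C6, C1-C9 and C6-C1, and the reaction as drawn shows each of them: `COC(=O)[C:1]1=[C:6](C(=O)OC)[CH2:8][S:2](=O)(=O)[CH2:9]1>>COC(=O)[C:1]([C:6](C(=O)OC)=[CH2:8])=[CH2:9].O=[S:2]=O`. The step drawn here, read from left to right, is a cheletropic loss of sulfur dioxide from a 3-sulfolene to a diene.

Start with the sulfur ring, `COC(=O)[C:1]1=[C:6](C(=O)OC)[CH2:8][S:2](=O)(=O)[CH2:9]1`. It is a single ring of five atoms, and going round it you meet C1, C6, C8, S2 and C9, with C9 closing back onto C1. C1 and C6 are the two alkene carbons, joined by the ring's only carbon-carbon double bond. C8 and C9 are methylene carbons, each with two hydrogens, and each stands between S2 and one of those alkene carbons. S2 carries two oxygens, each on a double bond, beside its bonds to C8 and C9, so it has four neighbours.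

Now the groups at the reacting atoms. C1 bears a methyl ester and C6 bears another, each attached through its carbonyl carbon. Neither alkene carbon has a hydrogen, and each ester stands next to a methylene: the one on C1 next to C9, the one on C6 next to C8. Read the two sides of the ring from S2 outward and they are the same as drawn: a methylene, then a carbon with an ester.

Now the change itself. C8-S2 breaks and C9-S2 breaks, so S2 leaves the carbon skeleton and takes its two oxygens with it as sulfur dioxide, `O=[S:2]=O`. C8-C6 rises to a double bond, C1-C9 rises to a double bond, and C6-C1 drops to a single bond, all in the same step. The four carbons stay in one open chain, running C8, C6, C1, C9. That chain is the diene `[CH2:8]=[C:6]([C:1](=[CH2:9])C(=O)OC)C(=O)OC`, with methylene ends at C8 and C9 and an ester on each of the inner carbons C6 and C1. Every hydrogen stays on its carbon, each ester stays on its alkene carbon, and the two oxygens stay on S2. The whole change sits in the five bonds named at the start.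

Counted from the minimum at the reactant end of the path, the energies are electronic, at B3LYP-D3(BJ)/def2-SVP in the gas phase; how far a bond has come is measured by the share made of its change in Wiberg bond order from end to end of the path. This step's barrier is 21.3 kcal/mol and its reaction energy -2.6 kcal/mol. The saddle point in numbers: C8-S2 2.41 Å (bond order 0.29) and C9-S2 2.26 Å (bond order 0.37). 56%: so far, on the mean, the two breaking bonds have come at the saddle point; over 408 steps of the class, computed alike, the median is 54%, and the middle eight tenths run from 50% to 58%: this step lies inside that span. Up to a reaction energy of +1.1 kcal/mol, their median, these steps make up the half with the lower reaction energies, with saddle points at a median of 54%; the other half at 55%: within a point of each other: in this class the two halves do not part; this step is of the half with the lower reaction energies. Three classes computed alike, in the order of their median reaction energies, each with that median and with the median of how far the bonds have come at its saddle points: an epoxidation of an alkene by a peracid (the Prilezhaev reaction), 120 steps: -52.6 kcal/mol, 28%; a retro-Diels-Alder loss of an alkene from a bicyclooctadiene to an arene, 43 steps: -10.3 kcal/mol, 50%; this step's class, 408 steps: +1.1 kcal/mol, 54%. Eight of ten or more of the steps of this step's class keep within 4 points of its median; allow for as much on a next step of the class. A basis as small as def2-SVP describes oxidised sulfur poorly. With the geometries unchanged, a better level, ωB97M-V/def2-TZVP, gives this step a barrier of 35.1 kcal/mol and a reaction energy of +10.3 kcal/mol. In electronic energy the step is therefore uphill, not downhill. At ωB97M-V/def2-TZVP the median reaction energy for this step's class would be about +14 kcal/mol in place of +1.1 kcal/mol.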